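In `C[CH:4]=[N+:2]=[N-:8]` the carbon C4 carries a methyl group and a hydrogen and is bonded to N2, with N8 at the end of the chain. In `C[C:3]#[C:9]c1ncco1` the alkyne carbon C3 carries a methyl group, and its partner C9 carries an oxazole ring, joined through the ring carbon that stands between oxygen and nitrogen. The step as drawn is `C[CH:4]=[N+:2]=[N-:8].C[C:3]#[C:9]c1ncco1>>C[C@@H:4]1[N:2]=[N:8][C:3](C)=[C:9]1c1ncco1`. In it C4-C9 and N8-C3 are the two new bonds, and the ring they close holds five atoms: C4, N2, N8, C3 and C9. The step drawn here, read from left to right, is a 1,3-dipolar cycloaddition of a diazo compound to an alkyne.

What should these groups do to the climb? One would expect the methyl group on C4 to make the diazo carbon a stronger nucleophile and so to lower the barrier. The forecaster reasoned that the oxazole ring on C9 would act as a mild acceptor and lower it too. The forecaster judged that an alkyne with two substituents would push the barrier the other way.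

How much energy should the step give back? The forecaster argued that a triple bond and the cumulated system of the dipole would give way to two new single bonds and two double bonds. That exchange should be strongly exothermic.

How high is the barrier in the calculation? Barriers are counted from the complex of the two partners; unless something else is named they are given in electronic energy, in the gas phase, at ωB97M-V/def2-TZVP//B3LYP-D3(BJ)/def2-SVP. The calculation gives the step a barrier of 14.8 kcal/mol in electronic energy above the complex of the two partners at ωB97M-V/def2-TZVP//B3LYP-D3(BJ)/def2-SVP in the gas phase. The blind forecast of 18.0 kcal/mol for the barrier in electronic energy above the complex of the two partners at ωB97M-V/def2-TZVP//B3LYP-D3(BJ)/def2-SVP in the gas phase came out 3.2 kcal/mol too high.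

What happens to that figure when another kind of energy is quoted for the same saddle point? With zero-point energy included, the step has a barrier of 15.4 kcal/mol in electronic energy with zero-point energy above the complex of the two partners at ωB97M-V/def2-TZVP//B3LYP-D3(BJ)/def2-SVP in the gas phase. Enthalpy comes next, with a barrier of 14.2 kcal/mol in enthalpy above the complex of the two partners at ωB97M-V/def2-TZVP//B3LYP-D3(BJ)/def2-SVP in the gas phase.

The free energy of activation is the Gibbs free energy of the saddle point minus that of the starting minimum, the quantity that enters a rate constant. The harmonic treatment gives a barrier of 19.6 kcal/mol in free energy (harmonic, 1 atm) above the complex of the two partners at ωB97M-V/def2-TZVP//B3LYP-D3(BJ)/def2-SVP in the gas phase. Its counterpart in the other standard state is a barrier of 19.6 kcal/mol in free energy (harmonic, 1 M) above the complex of the two partners at ωB97M-V/def2-TZVP//B3LYP-D3(BJ)/def2-SVP in the gas phase. The treatment of the low modes brings a barrier of 17.7 kcal/mol in free energy (low modes after Grimme, 1 atm) above the complex of the two partners at ωB97M-V/def2-TZVP//B3LYP-D3(BJ)/def2-SVP in the gas phase. In the other standard state, that treatment yields a barrier of 17.7 kcal/mol in free energy (low modes after Grimme, 1 M) above the complex of the two partners at ωB97M-V/def2-TZVP//B3LYP-D3(BJ)/def2-SVP in the gas phase.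

And what if the geometries stay and only the method for the energy changes? The barrier in electronic energy above the complex of the two partners in the gas phase, always with the saddle point and the minima on both sides as optimised at B3LYP-D3(BJ)/def2-SVP, comes to 13.9 kcal/mol at B3LYP-D3(BJ)/def2-SVP, 15.6 kcal/mol at B3LYP/6-31G(d), 14.6 kcal/mol at B3LYP-D3(BJ)/def2-TZVP, 16.1 kcal/mol at ωB97X-D/def2-SVP and 14.8 kcal/mol at ωB97M-V/def2-TZVP. Three of these can be set beside the level that supplied the geometries. To begin, set against B3LYP-D3(BJ)/def2-SVP, B3LYP/6-31G(d)//B3LYP-D3(BJ)/def2-SVP raises the barrier, counted from the complex of the two partners, by 1.7 kcal/mol, both in electronic energy in the gas phase. Next, set against B3LYP-D3(BJ)/def2-SVP, B3LYP-D3(BJ)/def2-TZVP//B3LYP-D3(BJ)/def2-SVP moves the barrier, counted from the complex of the two partners, by 0.7 kcal/mol, which counts as about the same, both in electronic energy in the gas phase. Finally, set against B3LYP-D3(BJ)/def2-SVP, ωB97X-D/def2-SVP//B3LYP-D3(BJ)/def2-SVP raises the barrier, counted from the complex of the two partners, by 2.2 kcal/mol, both in electronic energy in the gas phase.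

Where does the step lead? The step ends with a reaction energy in electronic energy between the minima at the two ends of the path at ωB97M-V/def2-TZVP//B3LYP-D3(BJ)/def2-SVP in the gas phase that comes to -58.7 kcal/mol. It also carries a reaction energy in electronic energy between the minima at the two ends of the path at B3LYP-D3(BJ)/def2-SVP in the gas phase that comes to -53.7 kcal/mol. As to the product side, the blind forecast of -38.0 kcal/mol for the reaction energy in electronic energy between the minima at the two ends of the path at ωB97M-V/def2-TZVP//B3LYP-D3(BJ)/def2-SVP in the gas phase came out 20.7 kcal/mol too high.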